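I read the groups off the drawing: `C[C:9](=[O:2])[N:5](C)[Si:4](C)(C)CC#N>>C/[C:9]([O:2][Si:4](C)(C)CC#N)=[N:5]\C`. Si4 carries two methyl groups and a cyanomethyl group. N5 carries one methyl group and is bonded to Si4. C9 carries a methyl group, is bonded to N5 and has a double bond to O2. On the right, Si4 sits on O2 and N5 keeps its methyl group.

As drawn, from left to right, this step is a 1,3-shift of a silyl group from nitrogen to oxygen.

I commit to the bond changes first. Si4-O2 forms and Si4-N5 breaks. N5-C9 rises to a double bond. C9-O2 drops to a single bond.

What would one expect from these structures? The forecaster pictured a five-coordinate silicon bound to both N5 and O2. It reasoned that silicon would tolerate that geometry well. The forecaster argued that the cyanomethyl group would make silicon more electrophilic. It expected the two methyl groups on silicon to add little hindrance. The forecaster reasoned that the tight ring and the partial loss of amide character would still cost energy.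

Now the other end of the step. The forecaster thought the new silicon-oxygen bond would be stronger than the silicon-nitrogen bond it replaced. It reasoned that the lost amide character and the weaker carbon-nitrogen double bond would oppose that gain. It expected these effects to nearly cancel. The oxygen-bound form should then end just below the nitrogen-bound one.

Now I want the computed height of the climb. Barriers are counted from the reactant at its lowest located minimum; unless something else is named they are given in electronic energy, in the gas phase, at ωB97M-V/def2-TZVP//B3LYP-D3(BJ)/def2-SVP. The calculation arrives at a barrier in electronic energy above the reactant at its lowest located minimum at ωB97M-V/def2-TZVP//B3LYP-D3(BJ)/def2-SVP in the gas phase that comes to 13.7 kcal/mol. The blind forecast of 24.0 kcal/mol for the barrier in electronic energy above the reactant at its lowest located minimum at ωB97M-V/def2-TZVP//B3LYP-D3(BJ)/def2-SVP in the gas phase came out 10.3 kcal/mol too high.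

Next I keep the structures and change the method. With the saddle point and the minima on both sides kept as optimised at B3LYP-D3(BJ)/def2-SVP, the barrier in electronic energy above the reactant at its lowest located minimum in the gas phase comes to 15.6 kcal/mol at B3LYP-D3(BJ)/def2-SVP, 13.6 kcal/mol at B3LYP/6-31G(d), 14.6 kcal/mol at B3LYP-D3(BJ)/6-31G(d), 15.3 kcal/mol at B3LYP-D3(BJ)/def2-TZVP and 13.7 kcal/mol at ωB97M-V/def2-TZVP. I take two of these against the level of the geometries. In electronic energy in the gas phase, the change from B3LYP-D3(BJ)/def2-SVP to B3LYP/6-31G(d)//B3LYP-D3(BJ)/def2-SVP lowers the barrier, counted from the reactant at its lowest located minimum, by 2.0 kcal/mol. In electronic energy in the gas phase, the change from B3LYP-D3(BJ)/def2-SVP to B3LYP-D3(BJ)/def2-TZVP//B3LYP-D3(BJ)/def2-SVP moves the barrier, counted from the reactant at its lowest located minimum, by 0.3 kcal/mol, which counts as about the same.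

Where does the step lead? The path ends with a reaction energy in electronic energy between the minima at the two ends of the path at ωB97M-V/def2-TZVP//B3LYP-D3(BJ)/def2-SVP in the gas phase that comes to 4.6 kcal/mol. The calculation also has a reaction energy in electronic energy between the minima at the two ends of the path at B3LYP-D3(BJ)/def2-SVP in the gas phase that comes to 5.9 kcal/mol. Next I take a reaction energy in electronic energy between the separate, relaxed molecules of the two sides at ωB97M-V/def2-TZVP//B3LYP-D3(BJ)/def2-SVP in the gas phase that comes to 3.5 kcal/mol. The blind forecast of -2.0 kcal/mol for the reaction energy in electronic energy between the separate, relaxed molecules of the two sides at ωB97M-V/def2-TZVP//B3LYP-D3(BJ)/def2-SVP in the gas phase came out 5.5 kcal/mol too low.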